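`[Pd+:4](<-[OH:1][B-:3]1([c:2]2ccc(cc2)F)OCCO1)([c:5]1n(-c2ccc(CC)cc2)c2c(O)c(c(=O)[nH]c2c1)-c1ccccc1)<-[P:6](C(C)C)(C(C)C)C(C)C>>[Pd:4]([c:5]1n(c2c(c(-c3ccccc3)c([nH]c2c1)=O)O)-c1ccc(CC)cc1)(<-[OH:1][B:3]1OCCO1)(<-[P:6](C(C)C)(C(C)C)C(C)C)[c:2]1ccc(cc1)F` The walk starts at the fluorine of the aryl ring drawn on boron. Para to it lies C2, the ring carbon bonded to B3. Boron here bears a formal negative charge and carries C2, O1 and the two oxygens of an ethylene glycol ester ring. O1 is a hydroxyl oxygen, and its arrow leads onward to Pd4, which bears a formal positive charge. Pd4 also holds C5, a carbon of a pyrrole ring fused to a pyridone ring. The nitrogen beside C5 carries a para-ethylphenyl group, and the pyridone ring carries a hydroxyl group and a phenyl group. The phosphine is triisopropylphosphine, bound through P6. The change drawn is a transmetalation from boron to palladium. Which bonds change across the arrow? The bond Pd4-C2 is completed, and C2-B3 is lost. In the end structure, boron is neutral and still holds O1 and its glycol ring, and O1 still gives its electrons to Pd4. The origin of energies and coordinates is a neural network potential named OrbMol v2. Where does the migrating carbon sit before the transfer? The drawing leaves it out, but C2 bridges B3 and Pd4 from the start. Pd4-C2 moves from 2.36 Å at the start to 2.14 Å in the transition state and to 2.04 Å at the end; at the start C2-B3 is 1.63 Å, at the transition state 1.95 Å. At the start Pd4-O1 is 2.12 Å, at the saddle point 2.16 Å, and the angle C2-Pd4-O1 is 68° at the start, 77° in the transition structure and 88° at the end. How are the neighbours of the metal arranged during the transfer? At the saddle point the four atoms on Pd4 pair off, C2 across from P6 and O1 across from C5. The angle C5-Pd4-O1 is 172° at the start, 166° in the transition state and 170° at the end. The potential imitates ωB97M-V in def2-TZVPD. At the transition state Pd4-P6 measures 2.33 Å; it is 2.29 Å at the start and 2.41 Å at the end. Values are gas-phase electronic energy, counted from the starting minimum. The energy profile begins with a climb of 8.3 kcal/mol to the saddle point. The barrier rests on a single initial conformer. The step ends 4.2 kcal/mol below its start, which leaves a return barrier of 12.5 kcal/mol. Only this one step of the cycle was calculated.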